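We begin with what the forecaster had in front of it: the structures, the bonds that change, the level of theory, the medium and the question asked. It saw no number of the calculation, neither an energy nor a length nor a bond order. So let us stand where it stood, with nothing on the board but the drawing.

The reaction on the board is `CC(C)C[C:4]1=[CH:5][C:8](C)(C)[S:6][CH:9]=[CH:7]1>>CC(C)C/[C:4]([CH:5]=[C:8](C)C)=[CH:7]/[CH:9]=[S:6]`.

As drawn, from left to right, this step is a six-electron ring opening of a 2H-thiopyran, in which the bond from sulfur to the saturated ring carbon breaks, to an open-chain thiocarbonyl compound with a cis middle double bond.

Let us walk round the ring as drawn. C4 carries the isobutyl group and is double-bonded to C5. C5 is joined to C8, and C8 carries two methyl groups and is bonded to S6. S6 is bonded to C9, C9 is double-bonded to C7, and C7 is bonded back to C4. That gives six ring atoms, with sulfur as the one heteroatom.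

Now we read across the arrow. S6-C8 breaks, and no new sigma bond appears anywhere, so the ring becomes an open chain. S6-C9 rises to a double bond, C8-C5 rises to a double bond and C4-C7 rises to a double bond, while C5-C4 drops to a single bond and C7-C9 drops to a single bond. The chain now ends in a thiocarbonyl group at C9 at one end, and C8 has become an alkene carbon that still bears both methyl groups.

What did the forecaster make of this drawing? The forecaster reasoned that the two methyl groups on C8 should ease the opening by favouring the new double bond. It reasoned that the thiocarbonyl pi bond should be weak, so the step should run uphill and the closed ring should be the stabler isomer. The forecaster argued that a step of that kind should have a late transition state. The forecaster expected S6-C8 to be stretched beyond a normal single bond at that point, and it guessed one figure for the distance. The forecaster judged the gas-phase barrier from heteroatom ring openings of this kind and from the methyl groups, and it guessed one figure for that too.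

We take the questions in turn: how long the breaking bond gets, how far the bonds have come at the transition state, and how high the climb is.

The optimised saddle point has a single imaginary frequency of 264i cm-1. In the calculation the ring starts with S6-C8 measuring 1.86 Å at the reactant end of the path, and the saddle point has S6-C8 measuring 2.60 Å at the transition state. The forecast of 2.45 Å for S6-C8 came out 0.15 Å too short, which counts as a hit.

For the bonds themselves, by bond order is meant the Wiberg bond order in the IAO basis, by charge the IAO charge, at B3LYP-D3(BJ)/def2-SVP. The computed structure has an S6-C8 bond order of 0.29 at the transition state. It also carries an S6-C9 bond order of 1.54, a C8-C5 bond order of 1.46 and a C4-C7 bond order of 1.39. The two double bonds of the drawn ring stand at a C5-C4 bond order of 1.33 and a C7-C9 bond order of 1.39. How far along is the break? S6-C8 stands at 71% of its change in bond order. The blind forecast that the transition state would be late holds: the transition state is late. Along the path the bonds change in one stage.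

Next, the two ends of the breaking bond. At the sulfur end we have 0.16 e on S6 at the reactant end of the path and -0.07 e on S6 at the transition state. At the carbon end the pair is -0.01 e on C8 at the reactant end of the path and 0.13 e on C8 at the transition state.

Time for the energies. Unless the sentence names something else, read every energy as electronic energy at ωB97M-V/def2-TZVP on geometries from B3LYP-D3(BJ)/def2-SVP in the gas phase and every barrier as measured from the minimum at the reactant end of the path. From end to end, the step comes to a 21.5 kcal/mol reaction energy between the minima at the two ends of the path, in electronic energy at ωB97M-V/def2-TZVP//B3LYP-D3(BJ)/def2-SVP in the gas phase.

Does the surrounding medium matter for the climb? At B3LYP-D3(BJ)/def2-SVP, in electronic energy, the SMD (solvation model based on density) continuum model of acetonitrile in place of the gas phase moves the barrier, counted from the reactant at its lowest located minimum, by 0.7 kcal/mol: the two values count as about the same. At B3LYP-D3(BJ)/def2-SVP, in electronic energy, the SMD (solvation model based on density) continuum model of toluene in place of the gas phase moves the barrier, counted from the reactant at its lowest located minimum, by 0.4 kcal/mol: the two values count as about the same.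

That leaves the height of the climb itself, functional by functional. Keeping the structures of the saddle point and of the minima on both sides as B3LYP-D3(BJ)/def2-SVP gave them, the barrier in electronic energy above the minimum at the reactant end of the path in the gas phase is 21.2 kcal/mol at B3LYP-D3(BJ)/def2-SVP, 20.4 kcal/mol at B3LYP/6-31G(d), 21.4 kcal/mol at B3LYP-D3(BJ)/def2-TZVP, 25.9 kcal/mol at PBE0-D3(BJ)/def2-TZVP and 29.2 kcal/mol at ωB97M-V/def2-TZVP. The blind forecast of 32.0 kcal/mol for the barrier in electronic energy above the minimum at the reactant end of the path at ωB97M-V/def2-TZVP//B3LYP-D3(BJ)/def2-SVP in the gas phase came out 2.8 kcal/mol too high.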